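Which bonds change in this step? `[Pd:5](<-[P:2](C1CCCCC1)(c1c(cccc1)-c1c(OC)cccc1OC)C1CCCCC1)([Br:3])[CH2:1][CH2:6]c1c(c2c(C[C@@H](C2=O)C(C)(C)C)cc1OCC(O)=O)Cl>>[PdH:5]<-1(<-[CH:6](=[CH2:1]1)c1c(Cl)c2C([C@@H](C(C)(C)C)Cc2cc1OCC(=O)O)=O)([Br:3])<-[P:2](C1CCCCC1)(c1ccccc1-c1c(cccc1OC)OC)C1CCCCC1`

As drawn, Pd5-H6 forms, and C6-H6 breaks; C6 joins Pd5 as part of the bound alkene. What happens here is the loss of a beta hydrogen from a palladium alkyl to the metal. The chain C1-C6 ties Pd5 to an aromatic ring bearing chlorine, an ether arm that ends in an acid, and a fused ketone ring with a tert-butyl group. A neural network potential named OrbMol v2 yielded both energies and geometries. In the starting complex Pd5 bears a dimethoxybiphenylyl dicyclohexylphosphine and bromide. At the start H6 and C6 are held by Pd5 in an agostic contact that is not drawn. On Pd5, C1 lies opposite P2 at the start and the former H6 opposite Br3 at the end; rearranged forms were not computed.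

A forecaster was given the drawing, the type of step and a note on the start, and no number. The forecaster judged the start to be well along the path already, with the C6-H6 bond held at a vacant site opposite the bromide, no ligand needing to leave and no large rotation needed, and it looked for a low barrier. It reasoned that the phosphine and its dimethoxybiphenyl arm left the metal short of neighbours, which favoured that contact, and that the phosphine's strong donation made Pd5 willing to accept the hydride. It took the bromide opposite the incoming hydrogen to be a weak competitor, which let the new Pd5-H6 bond form readily. It saw C6 as benzylic, with its bond to H6 weakened and the growing alkene gaining conjugation with the ring, while the pull of the chlorine and the ketone was partly offset by the alkoxy group, and the ring's bulk, the acid and the tert-butyl group hardly counted. It placed the end about level with the start or slightly uphill, and called the saddle fairly late, with Pd5-H6 almost a finished hydride bond and C6-H6 stretched well beyond an agostic length. On that reasoning it committed to a figure for the barrier.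

Here is what the calculation found. OrbMol v2 approximates ωB97M-V/def2-TZVPD; a small network trained at that level on similar steps corrected the electronic energies. Take the barrier first, the figure the forecast committed to. Counting starts at the starting minimum, in gas-phase electronic energy, save where noted. The step needs a 2.8 kcal/mol barrier in electronic energy. A single starting conformer lies behind the barrier. For the barrier in electronic energy the forecast stood at 5.0 kcal/mol, 2.2 kcal/mol too high. The same step carries an activation barrier of 2.0 kcal/mol in free energy (298 K, one atmosphere, Grimme's treatment of low modes). The correction enters the electronic energy only, and the thermal terms are the potential's own. End minus start comes to -0.7 kcal/mol in electronic energy, and the two count as level. In free energy at 298 K the end lies at -1.0 kcal/mol against the start. One barrier of the step, forward or back, lies near the method's error. The electronic energies contain no zero-point energy, and a hydrogen moves in this step.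

Now follow the moving hydrogen through its bonds. Before the step C6-H6 is 1.21 Å, at the saddle point 1.64 Å. The guess for C6-H6 at the transition state, 1.50 Å, was 0.14 Å too short. Pd5-H6 goes from 1.54 Å in the transition state to 1.51 Å after the step. On Pd5-H6 at the saddle point the forecaster gave 1.62 Å, which is 0.08 Å too long.

The rest of the frame moves along with it. C1-C6 is 1.48 Å before the step, 1.40 Å in the transition structure and 1.36 Å after the step. Pd5-C1 is 2.14 Å at the transition state, against 2.02 Å before the step and 2.35 Å after the step. Before the step Pd5-C6 is 2.32 Å, at the saddle point 2.29 Å. Before the step Pd5-P2 is 2.42 Å, at the saddle point 2.35 Å, after the step 2.28 Å. At the transition state Pd5-Br3 reads 2.55 Å; it is 2.48 Å before the step and 2.60 Å after the step. The angle P2-Pd5-H6 is 88° at the saddle and 76° after the step.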